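The reaction as drawn is `[nH:3]1c(SCC(NCc2cccc(C)c2)=O)nc2nc[nH]c2[c:4]1=[O:2].C[OH:6]>>c1(C)cccc(c1)CNC(=O)CSc1[n:3][c:4](c2[nH]cnc2n1)[OH:2].C[OH:6]`. What can be read from it with certainty? On the left N3 carries H3, C4 carries O2 as a carbonyl oxygen, and the methanol oxygen O6 carries H6. On the right O2 carries the former H6 and O6 carries the former H3. So the bonds O2-H6 and H3-O6 form, and the bonds N3-H3 and H6-O6 break.

The drawing shows a proton shift from a nitrogen to the oxygen of the carbonyl group beside it, with methanol carrying the proton.

The drawing names the bonds that change. What it leaves open comes down to three questions. How large is the barrier? How long is O2-H6 at the transition state? How long is N3-H3 there?

The forecaster saw the structures, the changing bonds, the method and the questions, but no number. The forecaster pictured methanol as a bridge across the ring unit. One concerted move should then carry H6 to O2 and H3 from N3 to O6. The forecaster reasoned that an unassisted shift would be very high in energy. The bridge should relieve the angle problem and leave a barrier typical of a relayed double proton shift in a cyclic amide. The forecaster argued that charge separation would find no stabilisation in the gas phase. The forecaster expected the transfer to be concerted but asynchronous. It reasoned that the carbonyl oxygen would be a good base and that the step would be slightly uphill. The transition state should then lean toward the product side at the oxygen end. H6 should be largely delivered to O2, and O6 should pull on H3. H3 should be well stretched from N3 but not fully gone.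

What does the calculation say? Behind structures and energies stands OrbMol v2, which is a neural network potential. The potential mimics ωB97M-V with def2-TZVPD. Electronic energies were corrected by a small network trained on like steps at the potential's target DFT level. The scale is gas-phase electronic energy, from the two partners' complex. How high is the step? The calculation arrives at a 15.1 kcal/mol barrier. The blind guess of 16.0 kcal/mol for the barrier lies 0.9 kcal/mol over the calculated value. A single arrangement and conformer of the partners was followed, and a lower one may exist.

Next comes the geometry, and with it the question of how far each bond has changed; the bond orders are Wiberg's, computed with GFN2-xTB. Take the methanol side. The optimised structures have H6-O6 measuring 0.97 Å at the path's reactant end, beside H6-O6 at 1.08 Å in the transition structure. For the new contact to H3 there is H3-O6 measuring 1.13 Å in the transition structure, beside H3-O6 of length 0.98 Å in the path's last minimum. The two bonds at O6 carry a bond order of 0.61 for H6-O6 at the transition state and a bond order of 0.55 for H3-O6. The carbonyl unit shows a bond order of 1.41 for C4-O2. How do the two forming bonds compare? H3-O6 at the transition state, 1.13 Å, is shorter than O2-H6, 1.41 Å.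

That leaves the two lengths in question. The oxygen end carries a bond order of 0.23 for O2-H6 in the transition structure. The calculation pairs O2-H6 measuring 1.01 Å at the product end of the path with O2-H6 measuring 1.41 Å at the transition state. The forecast of 1.14 Å for O2-H6 is 0.27 Å shorter than the calculated value. The nitrogen end carries a bond order of 0.30 for N3-H3. Here the calculation pairs N3-H3 measuring 1.02 Å at the reactant end with an N3-H3 length of 1.41 Å in the transition structure. The forecast of 1.28 Å for N3-H3 is 0.13 Å shorter than the calculated value. Zero-point energy is left out of the electronic energies, while a hydrogen moves in this step. Not drawn is a hydrogen bond at the end, from the former H3 to a carbonyl oxygen (five bonds from N3).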